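In `CC[N-:4]/[N+:8](C)=[N:1]/C.CO[CH:7]=[CH2:2]>>CC[N:4]1[N:8](C)[N:1](C)[C@H:7](OC)[CH2:2]1`, the chain of three nitrogens on the left carries one alkyl group on each atom: an ethyl group on N4, which bears the formal negative charge; a methyl group on the central N8, which bears the formal positive charge; and a methyl group on N1, drawn double-bonded to N8. The alkene has a methoxy group on C7, while C2 is a methylene end.

The step drawn here, read from left to right, is a 1,3-dipolar cycloaddition of an azimine to an alkene.

Two bonds form, N1-C7 and N4-C2, and they close a ring of five atoms in the product, made up of N4, N8, N1, C7 and C2. As drawn, N1-N8 drops to a single bond and C7-C2 drops to a single bond. The methoxy group ends up on the ring carbon bonded to N1, the ethyl group on the ring nitrogen bonded to the methylene carbon, and the product carries no formal charges.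

The saddle point between these two sides and the minima on both sides were optimised at B3LYP-D3(BJ)/def2-SVP in gas phase. At the saddle point the reacting atoms form a ring of five atoms, and the arrangement is endo, with methoxy as the reference group. Three further levels were applied as single points on those structures: B3LYP/6-31G(d), M06-2X/def2-TZVP and PBE0-D3(BJ)/def2-TZVP. What height does each level give this one saddle point? And what energy does each give between the two sides of the step? As the convention for what comes next, energies are given in electronic energy at B3LYP-D3(BJ)/def2-SVP in the gas phase and a barrier is counted from the separated molecules, unless something else is named.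

For the first single point, with B3LYP-D3(BJ)/def2-SVP as the reference, B3LYP/6-31G(d)//B3LYP-D3(BJ)/def2-SVP gives a barrier, counted from the separated molecules, that is 8.8 kcal/mol higher, in electronic energy in the gas phase. For the second, with B3LYP-D3(BJ)/def2-SVP as the reference, M06-2X/def2-TZVP//B3LYP-D3(BJ)/def2-SVP gives a barrier, counted from the separated molecules, that is 5.5 kcal/mol higher, in electronic energy in the gas phase. For the third, with B3LYP-D3(BJ)/def2-SVP as the reference, PBE0-D3(BJ)/def2-TZVP//B3LYP-D3(BJ)/def2-SVP gives a barrier, counted from the separated molecules, that is 3.8 kcal/mol higher, in electronic energy in the gas phase.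

Now the barriers themselves. With the saddle point and the minima on both sides kept as optimised at B3LYP-D3(BJ)/def2-SVP, the barrier in electronic energy above the separated molecules in the gas phase comes to 17.5 kcal/mol at B3LYP-D3(BJ)/def2-SVP, 26.3 kcal/mol at B3LYP/6-31G(d), 23.0 kcal/mol at M06-2X/def2-TZVP and 21.3 kcal/mol at PBE0-D3(BJ)/def2-TZVP.

Now the reaction energies, in the same order. The calculation assigns the step a -29.6 kcal/mol reaction energy between the separate, relaxed molecules of the two sides, in electronic energy at B3LYP-D3(BJ)/def2-SVP in the gas phase. The first single point gives it a -20.9 kcal/mol reaction energy between the separate, relaxed molecules of the two sides, in electronic energy at B3LYP/6-31G(d)//B3LYP-D3(BJ)/def2-SVP in the gas phase. Next comes a -30.6 kcal/mol reaction energy between the separate, relaxed molecules of the two sides, in electronic energy at M06-2X/def2-TZVP//B3LYP-D3(BJ)/def2-SVP in the gas phase. The series closes with a -29.8 kcal/mol reaction energy between the separate, relaxed molecules of the two sides, in electronic energy at PBE0-D3(BJ)/def2-TZVP//B3LYP-D3(BJ)/def2-SVP in the gas phase.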